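To the forecaster the structures spoke first of one kind of step.

The step as drawn is `CO/[CH:9]=[CH:5]/[CH:8]=[CH:6]/COC/[CH:7]=[CH:1]/OC>>CO[C@H:9]1[CH:5]=[CH:8][C@H:6]2COC[C@H:7]2[C@@H:1]1OC`.

As drawn, from left to right, this step is an intramolecular Diels-Alder reaction.

Which atoms take part? Read from the left, the open chain carries a methoxy group on C9, and C9 is double-bonded to C5. C5 is joined to C8, and C8 is double-bonded to C6. From C6 a tether of methylene, oxygen and methylene runs to C7, and C7 is double-bonded to C1, which carries the second methoxy group. Two bonds form, C9-C1 and C6-C7. C5-C8 rises to a double bond, while C9-C5, C8-C6 and C1-C7 each drop to a single bond. The product holds a five-membered ring with the tether's oxygen in it, fused to a six-membered ring of carbon atoms. That settles what has to change.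

How high should the barrier be? The forecaster reasoned that the two methoxy groups made both reacting units electron rich. The forecaster judged that pairing mismatched, and it expected the mismatch to push the barrier up.

How long should the two forming bonds be at the transition state? The forecaster expected C6-C7 to be the shorter one, held in place by the short linker between two unsubstituted carbons. The forecaster reasoned that C9-C1 would stay long, since it joined the two oxygen-bearing carbons and their partial positive character should resist close approach.

Where on the path should the transition state lie? The forecaster pictured one bond well formed and the other still long, and it reasoned that this placed the saddle point roughly midway. The forecaster concluded that the transition state would be central.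

What motion carries the molecule over the top? The saddle point shows a single imaginary frequency of 524i cm-1. C9-C1 makes up 53% of the stretching of the two forming bonds in the imaginary mode, and C6-C7 makes up 47% of the stretching of the two forming bonds in the imaginary mode.

How long are the forming bonds there? The ring fusion at this saddle point is cis. The optimised structure has a C9-C1 distance of 2.27 Å at the transition state. The forecast of 2.45 Å for C9-C1 is 0.18 Å longer than the calculated value. For the tethered bond the calculation has a C6-C7 distance of 2.15 Å. The forecast of 2.10 Å for C6-C7 is 0.05 Å shorter than the calculated value and counts as a hit. At the close of the path the two new bonds show a C9-C1 distance of 1.53 Å at the product end of the path and a C6-C7 distance of 1.55 Å.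

How high is the climb? What follows is electronic energy with zero-point energy at ωB97M-V/def2-TZVP on geometries from B3LYP-D3(BJ)/def2-SVP in the gas phase wherever nothing else is named, with each barrier counted from the reactant at its lowest located minimum. The step as a whole carries a -30.6 kcal/mol reaction energy in electronic energy with zero-point energy between the separate, relaxed molecules of the two sides at ωB97M-V/def2-TZVP//B3LYP-D3(BJ)/def2-SVP in the gas phase. One continuum enters like this: going from the gas phase to the SMD (solvation model based on density) continuum model of acetonitrile at B3LYP-D3(BJ)/def2-SVP, in electronic energy, moves the barrier, counted from the reactant at its lowest located minimum, by 0.5 kcal/mol, which counts as about the same. A second one enters in the same way: going from the gas phase to the SMD (solvation model based on density) continuum model of toluene at B3LYP-D3(BJ)/def2-SVP, in electronic energy, moves the barrier, counted from the reactant at its lowest located minimum, by 0.2 kcal/mol, which counts as about the same. With the saddle point and the minima on both sides kept as optimised at B3LYP-D3(BJ)/def2-SVP, the barrier in electronic energy with zero-point energy above the reactant at its lowest located minimum in the gas phase comes to 27.9 kcal/mol at B3LYP-D3(BJ)/def2-SVP, 29.8 kcal/mol at B3LYP-D3(BJ)/def2-TZVP, 32.6 kcal/mol at M06-2X/def2-TZVP, 33.7 kcal/mol at ωB97X-D/def2-TZVP and 31.9 kcal/mol at ωB97M-V/def2-TZVP. The blind forecast of 27.0 kcal/mol for the barrier in electronic energy with zero-point energy above the reactant at its lowest located minimum at ωB97M-V/def2-TZVP//B3LYP-D3(BJ)/def2-SVP in the gas phase lies 4.9 kcal/mol under the calculated value.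

How far along the path does the saddle point stand? By bond order is meant the Wiberg bond order in the IAO basis, by charge the IAO charge, at B3LYP-D3(BJ)/def2-SVP. Along the carbon chain from C9 to C6 the saddle point has a bond order of 1.42 for C5-C8 at the transition state, a bond order of 1.41 for C9-C5 and a bond order of 1.41 for C8-C6. The double bond of the other unit stands at a bond order of 1.41 for C1-C7. The new bonds come in with a bond order of 0.33 for C9-C1 and a bond order of 0.41 for C6-C7. C9-C1 has covered 34% of the way to its product bond order, and C6-C7 has covered 42% of the way to its product bond order. On average the two forming bonds stand at 38% of their change in bond order. The pair of forming bonds has a synchronicity of 0.90 at the transition state. Along the path the bonds change in one stage. The blind forecast that the transition state would be central does not hold: this is an early transition state.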